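I read the drawn structures before anything else. One reactant is `N[C-:7](N)[NH+:9]=[CH2:3]`. In it C7 carries a formal negative charge and two amino groups. Its third neighbour is N9, which carries a formal positive charge and one hydrogen, and which is drawn with a double bond to the methylene carbon C3. The other reactant is `N[CH2:6]N`. Here C6 holds two amino groups and two hydrogens, and H6 is one of those hydrogens. The product is one molecule, `N[C:7](N)([NH:9][CH3:3])[CH:6](N)N`.

Now I list the changes. C7-C6 forms. C3-H6 forms. C6-H6 breaks. In the product C3 is a methyl carbon on N9, and no formal charges remain. The reacting atoms C7, N9, C3, H6 and C6 make a ring of five atoms at the saddle point. I commit to that picture and go on.

What would one say from the structures alone? The forecaster reasoned that the amino groups on C6 make H6 hydridic and would steady positive charge on C6. It thought that C3 would accept the hydrogen eagerly. The forecaster judged the hydrogen transfer to be the easy motion that relieves charge, so it expected C6-H6 to be stretched well beyond a normal bond. It expected the carbon-carbon contact between two loaded centres to be the slower partner, with C7-C6 still long. On the barrier, the forecaster argued that a charged reactant giving a neutral product should cost little to react. It thought that bringing both events into one transition state would add some cost.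

Now the geometry. The saddle point shows lengths of 2.81 Å for C7-C6 and 1.33 Å for C3-H6 and 1.55 Å for C6-H6 at the transition state. On the carbon-carbon contact: the forecast of 2.35 Å for C7-C6 was 0.46 Å too short. On the breaking bond to hydrogen: the forecast of 1.30 Å for C6-H6 was 0.25 Å too short.

How far has each bond come? I need a yardstick: bond orders are Wiberg bond orders in the IAO basis and charges are IAO charges, at B3LYP-D3(BJ)/def2-SVP on the data set's geometries. On the carbon-carbon bond: C7-C6 has made 14% of its change in bond order at the transition state. On the two bonds to H6: C3-H6 has made 60% of its change in bond order, and C6-H6 has made 59% of its change in bond order. On the breaking bond against the carbon-carbon bond: the blind forecast that C6-H6 would be further along than C7-C6 at the transition state holds: C6-H6 is further along than C7-C6 at the transition state. On the other bond to hydrogen: at the transition state, C3-H6 is further along than C7-C6. The unevenness has its own figure, and the calculation gives a synchronicity of 0.66 at the transition state. As an overall measure, on average the three forming and breaking bonds stand at 45% of their change in bond order at the transition state, and the saddle point is central.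

One bond changes that the drawing does not show as changing. The calculation gives C7-N9 with a bond order of 1.32 at the transition state. Where does the charge sit on the two carbons that exchange H6? I find a charge of -0.21 e on C6 and a charge of -0.39 e on C3. The hydrogen itself has a charge of 0.13 e on H6.

Only now the energies. A convention is needed: energies are given in electronic energy at B3LYP-D3/TZVP in the gas phase, unless something else is named, and a barrier is counted from the separate reactants, each as the data set optimised it on its own. The saddle point and the energies, at B3LYP-D3/TZVP, come from the RGD1 data set, which assigned the saddle point to this reaction with a trained classifier and reports no path followed from it at a DFT level; ours, on the data set's geometries, are the bond orders and charges, at B3LYP-D3(BJ)/def2-SVP. How high is the climb? The calculation gives a barrier in electronic energy at B3LYP-D3/TZVP in the gas phase (above the separate reactants, each as the data set optimised it on its own) that comes to 16.1 kcal/mol. On that height: the blind forecast of 12.0 kcal/mol for the barrier in electronic energy at B3LYP-D3/TZVP in the gas phase (above the separate reactants, each as the data set optimised it on its own) was 4.1 kcal/mol too low. How do the two sides compare? The calculation gives a reaction energy in electronic energy at B3LYP-D3/TZVP in the gas phase (between the molecules of the two sides, each as the data set optimised it on its own) that comes to -48.6 kcal/mol. For the way back the calculation gives a 64.6 kcal/mol reverse barrier in electronic energy at B3LYP-D3/TZVP in the gas phase (above the product as the data set optimised it on its own).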